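`[cH:3]1[cH:2][n:6][n:10][cH:8][n:4]1.CO[C:1](C)=[CH2:7]>>CO[C@:1]1(C)[C@@H:2]2[CH:3]=[N:4][C@@H:8]([N:10]=[N:6]2)[CH2:7]1`

`[cH:3]1[cH:2][n:6][n:10][cH:8][n:4]1.C[C:1](C)=[CH2:7]>>C[C:1]1(C)[C@H:2]2[CH:3]=[N:4][C@H:8]([N:10]=[N:6]2)[CH2:7]1`

The pair shown is made of two reactions of a single class: each time, from left to right as drawn, a Diels-Alder reaction of an azine with an alkene or allene.

Both members start from the same ring, `[cH:3]1[cH:2][n:6][n:10][cH:8][n:4]1`: six atoms, with N6 and N10 adjacent and N4 between C3 and C8. Each ring meets an alkene with a methylene end, C7, double-bonded to C1, and in both alkenes C1 carries a methyl group. The left-hand side of each reaction holds two separate molecules: the ring and `[CH2:7]=[C:1](C)OC` in the methoxy member, the ring and `[CH2:7]=[C:1](C)C` in the methyl member. The right-hand side holds one molecule: `CO[C@@:1]1(C)[CH2:7][C@H:8]2[N:4]=[CH:3][C@@H:2]1[N:6]=[N:10]2` in the methoxy member, `C[C:1]1(C)[CH2:7][C@@H:8]2[N:4]=[CH:3][C@H:2]1[N:6]=[N:10]2` in the methyl member. The bond changes are the same in both. Two bonds form, C2-C1 and C8-C7, and C1 and C7 now bridge the ring between C2 and C8. The C1-C7 double bond drops to a single bond. In the ring, C2-N6, C3-C2, N10-C8 and C8-N4 drop to single bonds, while N6-N10 and C3-N4 rise to double bonds. The one group that changes stands on C1: a methoxy group in the methoxy member, another methyl group in the methyl member. On the left-hand side it sits on an alkene carbon; on the right-hand side it sits on a bridge carbon bonded to C2 and C7. On both sides, then, it sits directly on an atom whose bonds change.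

Lower means more negative or less positive, and a lower member is named only where the two differ by more than 1.0 kcal/mol; structures are not part of the comparison: reactants and products are the gas-phase ones in both media; either member's reaction energy is a difference between the separate, relaxed molecules of the two sides: right-hand side less left-hand side; neither the kind of energy nor the level changes: each number is an electronic reaction energy at B3LYP-D3(BJ)/def2-SVP.

The methoxy member's reaction energy in the gas phase amounts to -8.7 kcal/mol, the methyl member's to -13.7 kcal/mol, so that the methyl member lies 5.0 kcal/mol lower.

In a conductor-like polarizable continuum model of toluene the reaction energy of the methoxy member is -8.2 kcal/mol and that of the methyl member -13.2 kcal/mol: the methyl member is lower in reaction energy by 5.0 kcal/mol.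

The difference, the methyl member's reaction energy less the methoxy member's, is itself a reaction energy: that of a formal exchange, the methyl member's reaction run forwards and the methoxy member's run backwards.

As the medium changes, the methoxy member's reaction energy shifts by +0.5 kcal/mol, the methyl member's by +0.5 kcal/mol: the difference stays at -5.0 kcal/mol, the same to the tenth.

For 319 counted pairs from 277 reactions of the class, the median sizes are 0.9 kcal/mol for the shift of a reaction energy and 0.4 kcal/mol for the change of a difference; in eight pairs out of ten the change stays at 0.7 kcal/mol or less; ranking is possible in the gas phase for 233 pairs: in the conductor-like model of toluene the ranking comes out the same in 217, opposite in none, too close to call in 16; this pair is one of the pairs counted for the class.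

For a pair of the class that was not counted, no correction is applied: the difference in the gas phase is taken over in the conductor-like model of toluene, and eight times out of ten that misses by 0.7 kcal/mol or less; of the 233 ranked pairs the ranking survives in 217; one reaction energy alone shifts by 0.9 kcal/mol in the median, at least double the 0.4 kcal/mol of a difference; the counts compare one setting with the other and give no verdict on the continuum model.

In this pair the difference is the same to the tenth at both settings, within the rule's 0.7 kcal/mol; in the gas phase as in the conductor-like model of toluene, the lower reaction energy belongs to the methyl member.

How often such an estimate holds was counted on some computed cases of the class; for further cases it may hold less often.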